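The alkyne `c1coc(C[C:7]#[CH:6])n1` has two different ends: C6 is the terminal carbon and bears a hydrogen, while C7 bears a methylene group, and that methylene links it to the oxazole ring at the carbon between the ring oxygen and the ring nitrogen. Its partner `[N-:4]=[N+:2]=[O:3]` is a chain of three atoms, with O3 at one end, N4 at the other and N2 in the middle, drawn with double bonds on both sides of N2, a positive formal charge on N2 and a negative one on N4. The reaction as drawn is `[N-:4]=[N+:2]=[O:3].c1coc(C[C:7]#[CH:6])n1>>c1coc(C[c:7]2[o:3][n:2][n:4][cH:6]2)n1`. As drawn, from left to right, this step is a 1,3-dipolar cycloaddition of nitrous oxide to an alkyne. The two ends of the chain add across the two alkyne carbons: O3 bonds to C7, the carbon with the methylene group, and N4 bonds to C6, the carbon with the hydrogen. The two new bonds, O3-C7 and N4-C6, close a five-membered ring of O3, N2, N4, C6 and C7, and the product carries no formal charges. In that ring C7 bears O3 and the methylene group, and C6 bears N4 and its hydrogen. Gas phase, electronic energies, barriers from the separated molecules; the geometries come from B3LYP-D3(BJ)/def2-SVP. This step's barrier reads 26.3 kcal/mol at B3LYP/def2-SVP and 22.5 kcal/mol at B3LYP-D3(BJ)/def2-SVP, a move by -3.8 kcal/mol. Of its class 119 steps are computed alike: for them that move has a median of -4.4 kcal/mol, and eight of ten lie between -5.2 kcal/mol and -3.9 kcal/mol: this step lies over the upper end of that span. The barrier at B3LYP-D3(BJ)/def2-SVP of a next step computed alike is estimated by its barrier at B3LYP/def2-SVP with the class's median added, give or take 0.8 kcal/mol: eight of ten or more of the counted steps lay inside. This step's own barriers, 26.3 kcal/mol at B3LYP/def2-SVP and 22.5 kcal/mol at B3LYP-D3(BJ)/def2-SVP, differ by 3.8 kcal/mol; the median puts the sum at 21.9 kcal/mol, a distance of 0.6 kcal/mol: within the allowance; the allowance is the greater distance from the median to an end of the span, so a step past the end nearer the median may still lie within it. This step is one of the 119 steps counted.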